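Start with what hangs on each reacting atom in `CC[C:3]#[N+:7][O-:9].C[C:4](C1CC1)=[CH2:8]>>CC[C:3]1=[N:7][O:9][C@@:4](C)(C2CC2)[CH2:8]1`. C3 carries an ethyl group and is joined to N7, which bears the formal positive charge, while O9 bears the negative one. C8 and C4 are the two ends of the alkene: C8 is a methylene end, and C4 carries a methyl group and a cyclopropyl group. As drawn, from left to right, this step is a 1,3-dipolar cycloaddition of a nitrile oxide to an alkene. Two bonds form, C3-C8 and O9-C4. C8-C4 drops to a single bond, and C3-N7 drops from a triple to a double bond. The product carries a five-membered ring.

From the structures one would expect the ethyl group on C3 to raise the barrier slightly. The forecaster reasoned that this alkene should react less readily than a monosubstituted one because C4 has to take the forming bond to oxygen. It thought the cyclopropyl group would help a little by stabilising partial positive charge at C4. The forecaster judged that the groups packed around C4 would counteract that help. For the whole step, the forecaster reasoned that turning two pi bonds into two sigma bonds in a new ring should be strongly exothermic. It expected the energy stored in the nitrile oxide to add to that, and it expected the quaternary C4 and the new ring to temper it slightly.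

From here on, unless the sentence names something else, read every energy as electronic energy at ωB97M-V/def2-TZVP on geometries from B3LYP-D3(BJ)/def2-SVP in the gas phase and every barrier as measured from the separated molecules. For this saddle point the calculation finds a barrier that comes to 12.9 kcal/mol in electronic energy above the separated molecules at ωB97M-V/def2-TZVP//B3LYP-D3(BJ)/def2-SVP in the gas phase. The blind forecast of 13.0 kcal/mol for the barrier in electronic energy above the separated molecules at ωB97M-V/def2-TZVP//B3LYP-D3(BJ)/def2-SVP in the gas phase lies 0.1 kcal/mol over the calculated value and counts as a hit.

Move the starting point and the number moves with it. The same saddle point, taken from the complex, carries a barrier that comes to 19.2 kcal/mol in electronic energy above the complex of the two partners at ωB97M-V/def2-TZVP//B3LYP-D3(BJ)/def2-SVP in the gas phase. Now the gap between the two zeros. Counted from the complex of the two partners the barrier in electronic energy at B3LYP-D3(BJ)/def2-SVP in the gas phase is 8.3 kcal/mol higher than counted from the separated molecules. Keep basis-set superposition in mind: with a double-zeta basis, partners that sit close use each other's basis functions, so the complex and the saddle point both come out a few kcal/mol too low relative to the separated molecules.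

Now the level of theory, on the same structures. Level after level on the same structures (the saddle point and the minima on both sides, from B3LYP-D3(BJ)/def2-SVP), the barrier in electronic energy above the separated molecules in the gas phase reads 8.1 kcal/mol at B3LYP-D3(BJ)/def2-SVP, 10.9 kcal/mol at B3LYP-D3(BJ)/def2-TZVP, 12.0 kcal/mol at ωB97X-D/def2-SVP, 14.7 kcal/mol at ωB97X-D/def2-TZVP and 12.9 kcal/mol at ωB97M-V/def2-TZVP. Taken one at a time, set against B3LYP-D3(BJ)/def2-SVP, B3LYP-D3(BJ)/def2-TZVP//B3LYP-D3(BJ)/def2-SVP raises the barrier, counted from the separated molecules, by 2.8 kcal/mol; both barriers are in electronic energy in the gas phase. Next, set against B3LYP-D3(BJ)/def2-SVP, ωB97X-D/def2-SVP//B3LYP-D3(BJ)/def2-SVP raises the barrier, counted from the separated molecules, by 3.9 kcal/mol; both barriers are in electronic energy in the gas phase. Then, set against B3LYP-D3(BJ)/def2-SVP, ωB97X-D/def2-TZVP//B3LYP-D3(BJ)/def2-SVP raises the barrier, counted from the separated molecules, by 6.6 kcal/mol; both barriers are in electronic energy in the gas phase.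

Solvent models come last. At B3LYP-D3(BJ)/def2-SVP, in electronic energy, a conductor-like polarizable continuum model of acetonitrile in place of the gas phase raises the barrier, counted from the separated molecules, by 1.3 kcal/mol, while at B3LYP-D3(BJ)/def2-SVP, in electronic energy, the SMD (solvation model based on density) continuum model of acetonitrile in place of the gas phase raises the barrier, counted from the separated molecules, by 1.5 kcal/mol. At B3LYP-D3(BJ)/def2-SVP, in electronic energy, a conductor-like polarizable continuum model of toluene in place of the gas phase moves the barrier, counted from the separated molecules, by 0.7 kcal/mol: the two values count as about the same. At B3LYP-D3(BJ)/def2-SVP, in electronic energy, the SMD (solvation model based on density) continuum model of toluene in place of the gas phase raises the barrier, counted from the separated molecules, by 1.7 kcal/mol.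

That leaves where the step leads. The path ends with a reaction energy of -35.7 kcal/mol in electronic energy between the minima at the two ends of the path at B3LYP-D3(BJ)/def2-SVP in the gas phase. It also carries a reaction energy of -44.3 kcal/mol in electronic energy between the minima at the two ends of the path at ωB97M-V/def2-TZVP//B3LYP-D3(BJ)/def2-SVP in the gas phase. The step has a reaction energy of -52.5 kcal/mol in electronic energy between the separate, relaxed molecules of the two sides at ωB97M-V/def2-TZVP//B3LYP-D3(BJ)/def2-SVP in the gas phase. The blind forecast of -50.0 kcal/mol for the reaction energy in electronic energy between the separate, relaxed molecules of the two sides at ωB97M-V/def2-TZVP//B3LYP-D3(BJ)/def2-SVP in the gas phase lies 2.5 kcal/mol over the calculated value.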